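The trifluoroacetyl member as drawn: `C[C@H:2]([C:6](C(=O)C(F)(F)F)=[O:3])[Si:5](C)(C)C>>C/[CH:2]=[C:6](\C(=O)C(F)(F)F)[O:3][Si:5](C)(C)C`. The cyanomethyl member as drawn: `C[C@H:2]([C:6](CC#N)=[O:3])[Si:5](C)(C)C>>C/[CH:2]=[C:6](\CC#N)[O:3][Si:5](C)(C)C`. Taken from left to right as drawn, the one reaction is a 1,3-shift of a silyl group from carbon to oxygen and so is the other.

Common to both reactions is the core on the left-hand side: C6 is a carbonyl carbon double-bonded to O3, and C2, right next to it, carries a methyl group, one hydrogen and the silicon Si5 of a trimethylsilyl group. C2 is drawn as a stereocentre there. On the right-hand side of each reaction, Si5 sits on O3 and C2 is an alkene carbon. Bond changes, for both members alike: Si5-O3 is a new bond, Si5-C2 is lost, C2-C6 rises to a double bond, and C6-O3 drops to a single bond.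

The one group that differs is the substituent on C6. In the trifluoroacetyl member it starts with a carbonyl carbon bearing a trifluoromethyl group; in the cyanomethyl member it starts with a methylene carbon bearing a cyano group. On the left-hand side that group sits directly on C6, an atom whose bonds change. On the right-hand side it sits on C6 too, now the alkene carbon that also bears O3. The carbonyl inside the trifluoroacetyl group is a separate one: its oxygen is a different atom from O3, and its bonds are the same on both sides.

A reaction energy is, for both members, the difference between the reactant and the product, each at its lowest located minimum, left-hand side subtracted from right-hand side; a difference of 1.0 kcal/mol or less is too close to call; above that, the lower reaction energy is the more negative or less positive one; the four numbers rest on the structures optimised at B3LYP-D3(BJ)/def2-SVP, on which the harmonic frequencies are computed at the same level; the reaction energies compared come from the single level B3LYP-D3(BJ)/def2-SVP, for the gas phase; the conditions behind a free energy are an ideal gas at 1 atm for each molecule, and 298.15 K. Taken in electronic energy, the reaction energy is -14.7 kcal/mol in the trifluoroacetyl member's case and -9.4 kcal/mol in the cyanomethyl member's; the difference comes to 5.3 kcal/mol, and the lower value belongs to the trifluoroacetyl member. In free energy the trifluoroacetyl member shows a reaction energy of -15.9 kcal/mol, the cyanomethyl member one of -10.6 kcal/mol: a difference of 5.3 kcal/mol, and the trifluoroacetyl member lies lower. Run the cyanomethyl member's reaction forwards and the trifluoroacetyl member's backwards, on paper: the energy of that exchange is the cyanomethyl member's reaction energy less the trifluoroacetyl member's. Between electronic energy and free energy the shifts in reaction energy are -1.2 kcal/mol for the trifluoroacetyl member, -1.2 kcal/mol for the cyanomethyl member: the difference stays at +5.3 kcal/mol, the same to the tenth. For this class the count runs over 196 pairs, which draw on 185 reactions: signs aside, the median is 0.5 kcal/mol for a reaction energy's shift and 0.6 kcal/mol for a difference's change, and 1.2 kcal/mol bounds the change in eight pairs out of ten; a lower member is named in electronic energy in 145 pairs; in free energy that member stays lower in 136, gives way in none, and the call is too close in 9; this pair is part of that count. Given a further pair from this class, no correction is applied: the difference in electronic energy is taken over in free energy, and eight times out of ten that misses by 1.2 kcal/mol or less; in 136 of the 145 ranked pairs the lower member stays the same; in this class one reaction energy alone shifts no more than a difference changes: 0.5 kcal/mol against 0.6 kcal/mol in the median; the accuracy of the harmonic treatment is not what these counts test. The rule holds exactly here: the difference is the same to the tenth at both settings; the ranking is the same both times: the trifluoroacetyl member lies lower in electronic energy and in free energy.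

How often such an estimate holds was counted on some computed cases of the class; for further cases it may hold less often.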